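In `C[C@@H:9]1[CH:6]=[C:2](F)[CH2:7][S:8]1(=O)=O>>C/[CH:9]=[CH:6]/[C:2](F)=[CH2:7].O=[S:8]=O`, a methyl group sits on C9, right beside the sulfur S8, which carries two oxygens. On the other side of S8 stands C7, a plain methylene carbon. A fluorine sits on C2, which is bonded to C7 and double-bonded to C6. The ring of the reactant has five atoms. On the right side of the arrow stand a diene, with the methyl group at one end and the fluorine on an inner carbon, and free sulfur dioxide. Reading the drawing across the arrow, C9-S8 and C7-S8 break. C6-C2 drops to a single bond. C9-C6 rises to a double bond, and so does C2-C7.

The step drawn here, read from left to right, is a cheletropic loss of sulfur dioxide from a 3-sulfolene to a diene.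

The forecaster pictured both carbon-sulfur bonds breaking in a single step. It expected a barrier close to that of the ring with no substituents. The forecaster thought the methyl group on C9 would bring that barrier slightly down. The forecaster thought the fluorine on C2 would be roughly neutral. For the energy of the whole step, the forecaster reasoned that two carbon-sulfur bonds and one double bond would be lost. Against them it set two new double bonds and the strong sulfur-oxygen bonds of free sulfur dioxide. The forecaster concluded that the step would be mildly endothermic in electronic energy.

For the energies of this step, barriers are counted from the reactant at its lowest located minimum; unless something else is named they are given in electronic energy, in the gas phase, at ωB97M-V/def2-TZVP//B3LYP-D3(BJ)/def2-SVP. The bare climb to the saddle point comes out as a barrier in electronic energy above the reactant at its lowest located minimum at ωB97M-V/def2-TZVP//B3LYP-D3(BJ)/def2-SVP in the gas phase that comes to 31.2 kcal/mol. The blind forecast of 32.0 kcal/mol for the barrier in electronic energy above the reactant at its lowest located minimum at ωB97M-V/def2-TZVP//B3LYP-D3(BJ)/def2-SVP in the gas phase came out 0.8 kcal/mol too high, which counts as a hit. Between the two sides of the arrow, the calculation finds a 13.1 kcal/mol reaction energy in electronic energy between the separate, relaxed molecules of the two sides at ωB97M-V/def2-TZVP//B3LYP-D3(BJ)/def2-SVP in the gas phase. On the energy of the whole step, the blind forecast of 8.0 kcal/mol for the reaction energy in electronic energy between the separate, relaxed molecules of the two sides at ωB97M-V/def2-TZVP//B3LYP-D3(BJ)/def2-SVP in the gas phase came out 5.1 kcal/mol too low.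

A synthetic chemist will hear several barriers quoted for this one saddle point, so it pays to go through them in turn. Zero-point energy is the next correction, and with it the calculation has a barrier in electronic energy with zero-point energy above the reactant at its lowest located minimum at ωB97M-V/def2-TZVP//B3LYP-D3(BJ)/def2-SVP in the gas phase that comes to 29.0 kcal/mol. Going from electronic energy to electronic energy with zero-point energy at B3LYP-D3(BJ)/def2-SVP in the gas phase lowers the barrier, counted from the reactant at its lowest located minimum, by 2.2 kcal/mol.

The enthalpy of activation is the electronic climb corrected for zero-point energy and for the heat the molecules hold at a given temperature, at constant pressure. For this saddle point that quantity is a barrier in enthalpy above the reactant at its lowest located minimum at ωB97M-V/def2-TZVP//B3LYP-D3(BJ)/def2-SVP in the gas phase that comes to 29.4 kcal/mol. Going from electronic energy to enthalpy at B3LYP-D3(BJ)/def2-SVP in the gas phase lowers the barrier, counted from the reactant at its lowest located minimum, by 1.8 kcal/mol.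

Free energy is the next kind on the list, and the computed value is a barrier in free energy (harmonic, 1 atm) above the reactant at its lowest located minimum at ωB97M-V/def2-TZVP//B3LYP-D3(BJ)/def2-SVP in the gas phase that comes to 28.2 kcal/mol. Going from electronic energy to free energy (harmonic, 1 atm) at B3LYP-D3(BJ)/def2-SVP in the gas phase lowers the barrier, counted from the reactant at its lowest located minimum, by 3.0 kcal/mol. With the low modes handled differently, the calculation has a barrier in free energy (low modes after Grimme, 1 atm) above the reactant at its lowest located minimum at ωB97M-V/def2-TZVP//B3LYP-D3(BJ)/def2-SVP in the gas phase that comes to 28.2 kcal/mol. The standard state is the last setting to change, and there the climb stands as a barrier in free energy (low modes after Grimme, 1 M) above the reactant at its lowest located minimum at ωB97M-V/def2-TZVP//B3LYP-D3(BJ)/def2-SVP in the gas phase that comes to 28.2 kcal/mol.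

From where is the count taken? The minimum at the reactant end of the path is a starting point of its own, and from it the calculation has a barrier in electronic energy above the minimum at the reactant end of the path at ωB97M-V/def2-TZVP//B3LYP-D3(BJ)/def2-SVP in the gas phase that comes to 31.2 kcal/mol.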